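`c1ccc([N-:4][N+:8]#[CH:1])cc1.C1CC1[C:3]#[CH:5]`

I start with what sits on the reacting atoms. A phenyl group sits on N4. C1 carries a hydrogen and nothing else. N8 stands between them. In the other molecule a cyclopropyl group sits on C3, and C5 is the terminal carbon with its hydrogen. I write the step down: `c1ccc([N-:4][N+:8]#[CH:1])cc1.C1CC1[C:3]#[CH:5]>>c1ccc(-[n:4]2[n:8][cH:1][c:3](C3CC3)[cH:5]2)cc1`. As drawn, from left to right, this step is a 1,3-dipolar cycloaddition of a nitrile imine to an alkyne. Two bonds form, C1-C3 and N4-C5. I count the new ring as drawn: N4, N8, C1, C3 and C5, five atoms.

What would one expect from these structures? The forecaster reasoned that C1 and C5 carried the larger orbital coefficients. It reasoned that joining C1 to C3 was the less favoured orientation. That orientation should cost a modest penalty. The forecaster thought the dipole highly reactive and cheap to distort. The forecaster argued that the cyclopropyl group would help slightly as a weak donor. For the energy of the whole step, the forecaster reasoned that two pi systems would become two sigma bonds. It expected the new ring to add stabilization. The lost phenyl conjugation should offset this only in part. The forecaster concluded that the step should run strongly downhill.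

I fix the convention now: energies are given in electronic energy at ωB97M-V/def2-TZVP//B3LYP-D3(BJ)/def2-SVP in the gas phase and a barrier is counted from the separated molecules, unless something else is named. I begin with the bare climb. The calculation finds a 10.1 kcal/mol barrier at ωB97M-V/def2-TZVP//B3LYP-D3(BJ)/def2-SVP in the gas phase, in electronic energy, above the separated molecules. The blind forecast of 13.0 kcal/mol for the barrier in electronic energy above the separated molecules at ωB97M-V/def2-TZVP//B3LYP-D3(BJ)/def2-SVP in the gas phase lies 2.9 kcal/mol over the calculated value.

Now I change the kind of energy, one term at a time. Zero-point energy is the vibrational energy that a molecule keeps even in its lowest state. With that term included, I reach a 10.7 kcal/mol barrier at ωB97M-V/def2-TZVP//B3LYP-D3(BJ)/def2-SVP in the gas phase, in electronic energy with zero-point energy, above the separated molecules. Enthalpy is next, and I write down a 10.6 kcal/mol barrier at ωB97M-V/def2-TZVP//B3LYP-D3(BJ)/def2-SVP in the gas phase, in enthalpy, above the separated molecules. Then I turn to free energy, which brings a 21.9 kcal/mol barrier at ωB97M-V/def2-TZVP//B3LYP-D3(BJ)/def2-SVP in the gas phase, in free energy (harmonic, 1 atm), above the separated molecules. The low modes get their own treatment, and I land on a 23.4 kcal/mol barrier at ωB97M-V/def2-TZVP//B3LYP-D3(BJ)/def2-SVP in the gas phase, in free energy (low modes after Grimme, 1 atm), above the separated molecules. The standard state is my final switch, and it brings a 21.5 kcal/mol barrier at ωB97M-V/def2-TZVP//B3LYP-D3(BJ)/def2-SVP in the gas phase, in free energy (low modes after Grimme, 1 M), above the separated molecules.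

Where does the count begin? The two molecules also form a complex at the reactant end of the path. I take that as my new zero and note a 14.6 kcal/mol barrier at ωB97M-V/def2-TZVP//B3LYP-D3(BJ)/def2-SVP in the gas phase, in electronic energy, above the complex of the two partners. I keep that zero for free energy and note a 15.6 kcal/mol barrier at ωB97M-V/def2-TZVP//B3LYP-D3(BJ)/def2-SVP in the gas phase, in free energy (low modes after Grimme, 1 atm), above the complex of the two partners.

Now I follow the step to its end. The step has a -108.1 kcal/mol reaction energy at ωB97M-V/def2-TZVP//B3LYP-D3(BJ)/def2-SVP in the gas phase, in electronic energy, between the separate, relaxed molecules of the two sides. The blind forecast of -78.0 kcal/mol for the reaction energy in electronic energy between the separate, relaxed molecules of the two sides at ωB97M-V/def2-TZVP//B3LYP-D3(BJ)/def2-SVP in the gas phase lies 30.1 kcal/mol over the calculated value. The step also has a -103.6 kcal/mol reaction energy at ωB97M-V/def2-TZVP//B3LYP-D3(BJ)/def2-SVP in the gas phase, in electronic energy, between the minima at the two ends of the path.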